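`C[C@@H:1]1[CH:4]=[C:9](C2CC2)[CH2:5][S:8]1(=O)=O>>C/[CH:1]=[CH:4]/[C:9](C1CC1)=[CH2:5].O=[S:8]=O`

`C[Si](C)(C)O[C:9]1=[CH:4][C@@H:1](C)[S:8](=O)(=O)[CH2:5]1>>C[Si](C)(C)O[C:9](/[CH:4]=[CH:1]/C)=[CH2:5].O=[S:8]=O`

Taken from left to right as drawn, each of the two reactions is a cheletropic loss of sulfur dioxide from a 3-sulfolene to a diene.

The cyclopropyl member and the trimethylsiloxy member both start from one molecule with a five-membered ring of four carbon atoms and one sulfur atom, and the sulfur atom bears two oxygen atoms. In this ring S8 is bonded to C1 and C5, C4 and C9 share the double bond, and C1 carries a methyl group. The right-hand side of each reaction holds two separate molecules: sulfur dioxide, which contains S8, and an open-chain diene built on the carbon chain C1, C4, C9, C5. Two bonds break in both reactions: C1-S8 and C5-S8. C1-C4 and C9-C5 each rise to a double bond, and C4-C9 drops to a single bond. The one group that is changed stands on C9: a cyclopropyl group in the cyclopropyl member, and a trimethylsiloxy group, bound through its oxygen atom, in the trimethylsiloxy member. On the left-hand side, C9 is a doubly bonded ring atom next to C5, one of the two carbon atoms bonded to S8. On the right-hand side, the group stands on C9 as an inner carbon of the diene, next to the methylene end C5.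

What is compared throughout is the electronic reaction energy in the gas phase; lower means further towards the negative; at 1.0 kcal/mol or less apart, two reaction energies are too close to call; the structures of reactants and products were optimised once, at B3LYP-D3(BJ)/def2-SVP, and both levels use them; for both members the reaction energy is taken between the separate, relaxed molecules of the two sides, right-hand side less left-hand side.

For the reaction energy at B3LYP-D3(BJ)/def2-SVP the calculation returns 9.5 kcal/mol for the cyclopropyl member and 8.6 kcal/mol for the trimethylsiloxy member: too close to call, the difference being 0.9 kcal/mol.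

At B3LYP-D3(BJ)/def2-TZVP, 13.7 kcal/mol is computed as the reaction energy of the cyclopropyl member, 11.5 kcal/mol as that of the trimethylsiloxy member, so that the trimethylsiloxy member lies 2.2 kcal/mol lower.

On paper, the trimethylsiloxy member's reaction forwards and the cyclopropyl member's backwards add up to an exchange, whose energy is the trimethylsiloxy member's reaction energy less the cyclopropyl member's.

Between B3LYP-D3(BJ)/def2-SVP and B3LYP-D3(BJ)/def2-TZVP the shifts in reaction energy are +4.2 kcal/mol for the cyclopropyl member, +2.9 kcal/mol for the trimethylsiloxy member; the difference between the two changes by 1.3 kcal/mol, from -0.9 kcal/mol to -2.2 kcal/mol.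

Within the class (438 counted pairs from 294 reactions), signs aside, the median is 4.2 kcal/mol for a reaction energy's shift and 0.6 kcal/mol for a difference's change, and 1.3 kcal/mol bounds the change in eight pairs out of ten; 330 pairs can be ranked at B3LYP-D3(BJ)/def2-SVP, and at B3LYP-D3(BJ)/def2-TZVP the ranking is unchanged in 299, reversed in none and lost, as too close, in 31; the pairs counted for the class include this pair.

If a pair is a new one of this class, take the difference as it stands at B3LYP-D3(BJ)/def2-SVP and use that value at B3LYP-D3(BJ)/def2-TZVP: eight pairs out of ten stay within 1.3 kcal/mol; the lower member stays the lower in 299 of 330 pairs that can be ranked; a difference changes by 0.6 kcal/mol in the median, a reaction energy on its own shifts by 4.2 kcal/mol: at least twice as much; whether either level is right in itself, these counts do not say.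

The rule, applied to this pair, misses by 1.3 kcal/mol, within the 1.3 kcal/mol allowed; and a ranking is possible at B3LYP-D3(BJ)/def2-TZVP (the trimethylsiloxy member lower) but not at B3LYP-D3(BJ)/def2-SVP.

How often such an estimate holds was counted on some computed cases of the class; for further cases it may hold less often.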